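How far along its path does the saddle point of this step lie, and where does that place the step among others of its class?

In `C[C@@H:2]1[N:5]=[N:9][CH2:8][CH:3]=[C:4]1C(F)(F)F`, a methyl group and one hydrogen sit on C2, a trifluoromethyl group sits on C4, one hydrogen sits on C3, and two hydrogens sit on C8, which makes C8 a methylene carbon. C2 is a stereocentre as drawn. The methyl group and the trifluoromethyl group stand on neighbouring ring carbons, C2 and C4. The opposite side of the ring carries no group beyond hydrogen: C3 and C8 hold only hydrogens, and N5 and N9 bear no substituent at all. The ring has six members, in the order C2, N5, N9, C8, C3, C4, and it closes from C4 back to C2. It holds two double bonds, one between N5 and N9 and one between C3 and C4.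

The reaction as drawn is `C[C@@H:2]1[N:5]=[N:9][CH2:8][CH:3]=[C:4]1C(F)(F)F>>C/[CH:2]=[C:4](\C(F)(F)F)[CH:3]=[CH2:8].[N:5]#[N:9]`.

As drawn, from left to right, this step is a retro-Diels-Alder loss of dinitrogen from a 3,6-dihydropyridazine to a diene.

On the right stand the diene `[CH2:8]=[CH:3]/[C:4](=[CH:2]/C)C(F)(F)F` and dinitrogen `[N:5]#[N:9]`. Two bonds break, C2-N5 and C8-N9, and each joins a ring carbon to one of the two ring nitrogens. With both of them gone, the ring is open and the nitrogen pair has left the carbon chain. N5 and N9 stay bonded to each other, and N9-N5 rises to a triple bond. In the carbon chain, C2-C4 rises to a double bond. C3-C8 rises to a double bond as well, and C4-C3 drops to a single bond. All six bond changes belong to this one step. The four carbons C2, C4, C3 and C8 make up the diene, with C8 as its methylene end. C2 keeps its methyl group and its hydrogen, and it is no longer a stereocentre. C4 keeps the trifluoromethyl group and now stands at an inner position of the diene, next to C3.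

Energies are electronic, at B3LYP-D3(BJ)/def2-SVP in the gas phase, counted from the minimum at the reactant end of the path; how far a bond has come means the share made of its change in Wiberg bond order between the path's two ends.

8.4 kcal/mol is the barrier, -30.2 kcal/mol the reaction energy.

The saddle point in numbers: C2-N5 1.83 Å (bond order 0.58) and C8-N9 1.83 Å (bond order 0.59).

On the mean the two breaking bonds have come 38% of their way at the saddle point; the 274 steps of its class computed alike show a median of 38%, eight of ten between 35% and 41%: this step lies inside that span.

Of these steps the half with a reaction energy of -31.5 kcal/mol or under has its saddle points at a median of 38%, the other half at 39%: within a point of each other: in this class the two halves do not part; this step is of the less downhill half.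

Three classes computed alike, in the order of their median reaction energies, each with that median and with the median of how far the bonds have come at its saddle points: this step's own class, 274 steps: -31.5 kcal/mol, 38%; 299 steps of the kind a 1,3-dipolar cycloaddition of a sulfine (a thiocarbonyl oxide) to an alkene: -30.6 kcal/mol, 37%; 58 steps of the kind a 1,5-electrocyclisation of a vinyldiazo compound to a 3H-pyrazole: -2.4 kcal/mol, 41%.

A next step of this step's class has 3 points to allow for around the class's median: eight of ten or more of its steps keep within that. At the more reliable ωB97M-V/def2-TZVP the median reaction energy for the 1,3-dipolar cycloaddition of a sulfine to an alkene would be about -27 kcal/mol in place of -30.6 kcal/mol. At ωB97M-V/def2-TZVP the median reaction energy for the 1,5-electrocyclisation of a vinyldiazo compound to a 3H-pyrazole would be about -9 kcal/mol in place of -2.4 kcal/mol.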